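Exam question: how high is the barrier of the step `C[N:7]1[CH2:8][C@:5](C)(c2ccccc2F)[C:6]1=O>>C[N:7]=[C:6]=O.C[C:5](c1ccccc1F)=[CH2:8]`, and how far does that number differ from level to level?

The reactant `C[N:7]1[CH2:8][C@:5](C)(c2ccccc2F)[C:6]1=O` is a four-membered ring of N7, C8, C5 and C6. N7 carries a methyl group, C8 is a methylene carbon, and C6 is a carbonyl carbon with its oxygen outside the ring. C5 carries a methyl group and a phenyl ring with fluorine on an ortho carbon. Reading the two sides of the arrow, C5-C6 breaks and C8-N7 breaks. C5-C8 rises to a double bond, and N7-C6 rises to a double bond. N7 and C6 leave as `C[N:7]=[C:6]=O`, with the methyl group on N7 and the oxygen on C6. C5 and C8 leave as `[CH2:8]=[C:5](C)c1ccccc1F`, and C5 keeps its methyl group and its aryl ring. The step drawn here, read from left to right, is a [2+2] cycloreversion of a beta-lactam to an alkene and an isocyanate.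

The saddle point of this step and the minima on both sides were optimised at B3LYP-D3(BJ)/def2-SVP, and every other level here is a single point on those geometries. What does each of the other levels do to the barrier? What is the barrier at each level? What reaction energy goes with each of them?

The level is B3LYP-D3(BJ)/def2-SVP in the gas phase, the energies are given in electronic energy and a barrier is counted from the reactant at its lowest located minimum, unless something else is named. The shifts come next, and in the opening case the basis set is the one thing that changes. Going from B3LYP-D3(BJ)/def2-SVP to B3LYP-D3(BJ)/def2-TZVP//B3LYP-D3(BJ)/def2-SVP, in electronic energy in the gas phase, lowers the barrier, counted from the reactant at its lowest located minimum, by 5.0 kcal/mol. Then the functional changes, and the basis set stays as it was. Going from B3LYP-D3(BJ)/def2-SVP to ωB97X-D/def2-SVP//B3LYP-D3(BJ)/def2-SVP, in electronic energy in the gas phase, raises the barrier, counted from the reactant at its lowest located minimum, by 9.4 kcal/mol. With that functional held, the basis set changes in turn. Going from B3LYP-D3(BJ)/def2-SVP to ωB97X-D/def2-TZVP//B3LYP-D3(BJ)/def2-SVP, in electronic energy in the gas phase, raises the barrier, counted from the reactant at its lowest located minimum, by 4.3 kcal/mol. The closing case uses a basis set of another family. Going from B3LYP-D3(BJ)/def2-SVP to ωB97X-D/6-311+G(d,p)//B3LYP-D3(BJ)/def2-SVP, in electronic energy in the gas phase, raises the barrier, counted from the reactant at its lowest located minimum, by 4.4 kcal/mol.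

Now the barriers themselves, in the same order, beginning with the geometry's own level. The saddle point carries a barrier that comes to 59.5 kcal/mol above the reactant at its lowest located minimum, in electronic energy at B3LYP-D3(BJ)/def2-SVP in the gas phase. Next stands a barrier that comes to 54.5 kcal/mol above the reactant at its lowest located minimum, in electronic energy at B3LYP-D3(BJ)/def2-TZVP//B3LYP-D3(BJ)/def2-SVP in the gas phase. Then comes a barrier that comes to 68.9 kcal/mol above the reactant at its lowest located minimum, in electronic energy at ωB97X-D/def2-SVP//B3LYP-D3(BJ)/def2-SVP in the gas phase. After it the calculation arrives at a barrier that comes to 63.8 kcal/mol above the reactant at its lowest located minimum, in electronic energy at ωB97X-D/def2-TZVP//B3LYP-D3(BJ)/def2-SVP in the gas phase. The closing level brings a barrier that comes to 63.9 kcal/mol above the reactant at its lowest located minimum, in electronic energy at ωB97X-D/6-311+G(d,p)//B3LYP-D3(BJ)/def2-SVP in the gas phase.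

Now the reaction energies, in the same order of levels. The step comes with a reaction energy of 18.9 kcal/mol between the separate, relaxed molecules of the two sides, in electronic energy at B3LYP-D3(BJ)/def2-SVP in the gas phase. Next stands a reaction energy of 11.4 kcal/mol between the separate, relaxed molecules of the two sides, in electronic energy at B3LYP-D3(BJ)/def2-TZVP//B3LYP-D3(BJ)/def2-SVP in the gas phase. Then comes a reaction energy of 25.3 kcal/mol between the separate, relaxed molecules of the two sides, in electronic energy at ωB97X-D/def2-SVP//B3LYP-D3(BJ)/def2-SVP in the gas phase. After it the calculation arrives at a reaction energy of 18.2 kcal/mol between the separate, relaxed molecules of the two sides, in electronic energy at ωB97X-D/def2-TZVP//B3LYP-D3(BJ)/def2-SVP in the gas phase. The closing level brings a reaction energy of 20.0 kcal/mol between the separate, relaxed molecules of the two sides, in electronic energy at ωB97X-D/6-311+G(d,p)//B3LYP-D3(BJ)/def2-SVP in the gas phase.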